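`COC(=O)[N:9]=[N+:7]=[N-:1].c1cc(C[C:2]#[CH:5])co1>>COC(=O)[n:9]1[n:7][n:1][cH:5][c:2]1Cc1ccoc1`

`COC(=O)[N:9]=[N+:7]=[N-:1].FC(F)(F)C[C:2]#[CH:5]>>COC(=O)[n:9]1[n:7][n:1][cH:5][c:2]1CC(F)(F)F`

As drawn, from left to right, either reaction is a 1,3-dipolar cycloaddition of an azide to an alkyne.

The 3-furyl member and the trifluoromethyl member differ at one place: the group on the methylene carbon of the alkyne. In the 3-furyl member that group is a furan ring of five atoms with one oxygen, attached through a ring carbon that is separated from the oxygen by one further ring carbon. In the trifluoromethyl member it is a carbon bearing three fluorine atoms. The other partner is the same azide in both, a chain of N9, N7 and N1, with N9 bonded to the carbonyl carbon of a methyl ester. The alkyne is terminal in both members, with hydrogen on C5 and the methylene carbon on C2. Two bonds form in each reaction, N9-C2 and N1-C5. No bond breaks as drawn: the nitrogen chain and the C2-C5 triple bond stay connected and become part of the new ring. The changed group stands on neither of the alkyne carbons: the methylene carbon lies between it and C2, an atom that gains a bond. Each product is a triazole, a ring of five atoms running N9, N7, N1, C5, C2, with the ester on N9 and the methylene carbon and its group on C2.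

All barriers here are electronic energies in the gas phase; either member's barrier starts from the separated molecules; two barriers that lie 1.0 kcal/mol or less apart count as too close to call; the geometries come from B3LYP-D3(BJ)/def2-SVP for both levels.

At B3LYP/def2-SVP, the 3-furyl member has a barrier of 17.6 kcal/mol and the trifluoromethyl member one of 19.0 kcal/mol: the two lie 1.4 kcal/mol apart, and the 3-furyl member has the lower barrier.

For the 3-furyl member the barrier at B3LYP-D3(BJ)/def2-SVP is 10.8 kcal/mol, for the trifluoromethyl member it is 12.7 kcal/mol; between the two lies a gap of 1.9 kcal/mol, the 3-furyl member being the lower.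

The change from B3LYP/def2-SVP to B3LYP-D3(BJ)/def2-SVP moves the 3-furyl member's barrier by -6.8 kcal/mol and the trifluoromethyl member's by -6.3 kcal/mol; the gap, the trifluoromethyl member's barrier less the 3-furyl member's, goes from +1.4 kcal/mol to +1.9 kcal/mol: a move of 0.5 kcal/mol.

Across 420 counted pairs of 327 reactions in this class, a barrier's move has a median size of 6.4 kcal/mol, a gap's move one of 0.6 kcal/mol, and eight of ten gaps move by no more than 1.4 kcal/mol; among the 213 pairs with a called gap at B3LYP/def2-SVP the order is the same at B3LYP-D3(BJ)/def2-SVP for 163, the other way round for 7 and too close to call for 43; this pair is one of those counted.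

Turning to a further pair of the class, the estimate of the gap at B3LYP-D3(BJ)/def2-SVP is the gap at B3LYP/def2-SVP, to within 1.4 kcal/mol in eight cases of ten; a barrier by itself moves by 6.4 kcal/mol in the median, at least twice as far as a gap (0.6 kcal/mol); these numbers are on the change of level alone, not on how true either level is.

This pair's own move of the gap, 0.5 kcal/mol, lies within the 1.4 kcal/mol of eight in ten; the order of the two holds, with the 3-furyl member the lower at B3LYP/def2-SVP as at B3LYP-D3(BJ)/def2-SVP.

How often such an estimate holds was counted on some computed cases of the class; for further cases it may hold less often.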